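`CC[N+:1](=[CH2:4])[O-:2].N#CC[N:3]=[CH2:9]`

Which bonds have to be made and which broken among C4-N3, O2-C9, C4-N1 and N3-C9 in `CC[N+:1](=[CH2:4])[O-:2].N#CC[N:3]=[CH2:9]>>CC[N:1]1[CH2:4][N:3](CC#N)[CH2:9][O:2]1`?

As drawn, from left to right, this step is a 1,3-dipolar cycloaddition of a nitrone to an imine.

Two bonds form: C4-N3 and O2-C9. The drawn structures show no bond that breaks outright. C4-N1 drops to a single bond, and N3-C9 drops to a single bond.

What does the nitrone bring? In `[CH2:4]=[N+:1]([O-:2])CC` the nitrogen N1 carries an ethyl group, a double bond to C4 and a single bond to O2. As drawn, N1 bears the positive formal charge and O2 the negative one. C4 is a methylene end with two hydrogens and no substituent.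

What does the imine bring? In `[CH2:9]=[N:3]CC#N` the nitrogen N3 is double-bonded to C9, another methylene end with two hydrogens. N3 also carries a cyanomethyl group: a methylene stands between N3 and the cyano group. Neither N3 nor C9 bears a formal charge, and the cyano group has no bond among those that change.

Which ends of the two molecules meet? The methylene carbon of the nitrone, C4, meets the imine nitrogen N3. The nitrone oxygen O2 meets the imine carbon C9.

What is new in the product `CC[N:1]1[CH2:4][N:3](CC#N)[CH2:9][O:2]1`? It holds a ring of five atoms, running N1, C4, N3, C9, O2 and back to N1. N1 and N3 each now bear three single bonds, with the ethyl group on N1 and the cyanomethyl group on N3. No formal charge remains.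

Gas phase, electronic energies, barriers from the separated molecules; the geometries come from B3LYP-D3(BJ)/def2-SVP. The transition state computed for this step is the exo one.

At B3LYP/def2-SVP this step's barrier is 13.6 kcal/mol, at B3LYP-D3(BJ)/def2-SVP 6.9 kcal/mol: a move by -6.7 kcal/mol.

The class's own record, 47 steps computed alike: a median move of -8.0 kcal/mol, eight of ten from -8.9 kcal/mol to -6.7 kcal/mol: this step lies at the upper edge of that span.

In eight of ten or more of these steps the class's median, added to the barrier at B3LYP/def2-SVP, gave the barrier at B3LYP-D3(BJ)/def2-SVP to within 1.3 kcal/mol: on a next step of the class computed alike allow for that much.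

For this step too the sum came within the allowance: 5.6 kcal/mol, 1.3 kcal/mol from its barrier at B3LYP-D3(BJ)/def2-SVP; taken as it is, the barrier at B3LYP/def2-SVP misses that at B3LYP-D3(BJ)/def2-SVP by 6.7 kcal/mol; this step is itself among the 47 steps counted.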